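What sits on the reacting atoms? In `Br[c:5]1[cH:4][cH:9]o[cH:7]1` a bromine stands on C5, between C4 and C7, and the ring oxygen links C7 and C9. In `FC(F)(F)/[N:1]=[CH:8]/c1ccccc1` a trifluoromethyl group stands on N1 and a phenyl group on C8. The step is drawn as `Br[c:5]1[cH:4][cH:9]o[cH:7]1.FC(F)(F)/[N:1]=[CH:8]/c1ccccc1>>FC(F)(F)[N:1]1[C@H:7]2O[C@H:9]([CH:4]=[C:5]2Br)[C@@H:8]1c1ccccc1`.

The step drawn here, read from left to right, is a hetero-Diels-Alder reaction of a diene with a heterodienophile.

Which bonds change? Two bonds form, C9-C8 and C7-N1. C8-N1, C4-C9 and C5-C7 drop to single bonds, and C4-C5 rises to a double bond. At the transition state the reacting atoms form a ring of six atoms, endo with phenyl as the reference group.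

What should this cost? The forecaster reasoned that breaking the delocalisation of the ring would cost energy and make it a sluggish diene. It judged that the bromine on C5 would change the ring's reactivity only slightly. It expected the trifluoromethyl group to activate the carbon-nitrogen double bond by draining electron density from it. That double bond was thought to be a weaker partner than a carbon-carbon one. The barrier should come from the balance of these effects.

And the overall energy? The forecaster reasoned that two new sigma bonds replacing two pi bonds would be favourable, but it expected the lost delocalisation and the cost of the bicyclic frame to eat much of that gain. The step should end downhill in electronic energy.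

How high is the saddle point? Here, what follows is electronic energy at ωB97M-V/def2-TZVP on geometries from B3LYP-D3(BJ)/def2-SVP in the gas phase, with each barrier counted from the separated molecules, wherever nothing else is named. The calculation gives a 24.0 kcal/mol barrier above the separated molecules, in electronic energy at ωB97M-V/def2-TZVP//B3LYP-D3(BJ)/def2-SVP in the gas phase. The blind forecast of 26.0 kcal/mol for the barrier in electronic energy above the separated molecules at ωB97M-V/def2-TZVP//B3LYP-D3(BJ)/def2-SVP in the gas phase proved 2.0 kcal/mol too high, which counts as a hit.

What do the other kinds of energy make of the same saddle point? Next comes a 24.8 kcal/mol barrier above the separated molecules, in electronic energy with zero-point energy at ωB97M-V/def2-TZVP//B3LYP-D3(BJ)/def2-SVP in the gas phase. For enthalpy, the barrier, counted from the separated molecules, moves by 0.3 kcal/mol when enthalpy takes the place of electronic energy at B3LYP-D3(BJ)/def2-SVP in the gas phase: the two values count as about the same. Free energy brings a 38.7 kcal/mol barrier above the separated molecules, in free energy (harmonic, 1 atm) at ωB97M-V/def2-TZVP//B3LYP-D3(BJ)/def2-SVP in the gas phase. The low modes after Grimme bring a 39.7 kcal/mol barrier above the separated molecules, in free energy (low modes after Grimme, 1 atm) at ωB97M-V/def2-TZVP//B3LYP-D3(BJ)/def2-SVP in the gas phase.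

The standard state is the reference concentration at which each species is counted in a free energy, given either as a pressure of gas or as a molarity for dissolved species. With harmonic modes at the molar state, the barrier, counted from the separated molecules, rises by 12.8 kcal/mol when free energy (harmonic, 1 M) takes the place of electronic energy at B3LYP-D3(BJ)/def2-SVP in the gas phase. With Grimme's low modes at that state, the barrier stands as a 37.8 kcal/mol barrier above the separated molecules, in free energy (low modes after Grimme, 1 M) at ωB97M-V/def2-TZVP//B3LYP-D3(BJ)/def2-SVP in the gas phase.

Where does the step lead? The path has a reaction energy of 7.0 kcal/mol between the minima at the two ends of the path, in electronic energy at B3LYP-D3(BJ)/def2-SVP in the gas phase. The same path carries a reaction energy of 0.6 kcal/mol between the minima at the two ends of the path, in electronic energy at ωB97M-V/def2-TZVP//B3LYP-D3(BJ)/def2-SVP in the gas phase. The overall step has a reaction energy of -6.0 kcal/mol between the separate, relaxed molecules of the two sides, in electronic energy at ωB97M-V/def2-TZVP//B3LYP-D3(BJ)/def2-SVP in the gas phase. The blind forecast of -11.0 kcal/mol for the reaction energy in electronic energy between the separate, relaxed molecules of the two sides at ωB97M-V/def2-TZVP//B3LYP-D3(BJ)/def2-SVP in the gas phase proved 5.0 kcal/mol too low.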